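`C[Si](C)(C)[N:4]=[N+:9]=[N-:5].Fc1ccccc1[C:6]#[CH:1]`

What does exchanging the group on N4 of the azide, cyanomethyl for trimethylsilyl, do to its cycloaddition with the alkyne `[CH:1]#[C:6]c1ccccc1F`?

Both reactions use this alkyne, with its terminal carbon C1 and with C6 bearing the fluorophenyl ring. Both also use the same three-nitrogen chain: N4 carries the group and is doubly bonded to N9, which has the formal positive charge, and N5 at the end of the chain has the formal negative charge. The trimethylsilyl reaction as drawn is `C[Si](C)(C)[N:4]=[N+:9]=[N-:5].Fc1ccccc1[C:6]#[CH:1]>>C[Si](C)(C)[n:4]1[n:9][n:5][cH:1][c:6]1-c1ccccc1F`, and the cyanomethyl reaction is drawn in the same way, with the same labels. In each, two bonds form, N4-C6 and N5-C1, and a ring of five atoms closes. In that ring N9 stands between N4 and N5, C1 keeps its hydrogen, and C6 keeps the fluorophenyl ring.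

The one difference is the group on N4: the azide is `N#CC[N:4]=[N+:9]=[N-:5]` in one member and `C[Si](C)(C)[N:4]=[N+:9]=[N-:5]` in the other. In the trimethylsilyl azide, silicon is bonded directly to N4. In the cyanomethyl azide, a methylene carbon is bonded to N4 and carries the cyano group. The change therefore sits on an atom that takes on a new bond, while N5 is separated from it by N9.

This leaves three questions. How high is each barrier? What happens at each transition state to the two new bonds? Where does each reaction end?

Unless something else is named, barriers are counted from the separated molecules and given in electronic energy, in the gas phase, at ωB97M-V/def2-TZVP//B3LYP-D3(BJ)/def2-SVP. For the barriers, the calculation finds that going from the cyanomethyl member to the trimethylsilyl member raises the barrier in electronic energy above the separated molecules at ωB97M-V/def2-TZVP//B3LYP-D3(BJ)/def2-SVP in the gas phase by 2.8 kcal/mol, from 17.5 kcal/mol to 20.3 kcal/mol.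

Now the transition states. The bond to ask about is N4-C6, on the atom that carries the group; then comes N5-C1. The bond orders are of Wiberg's kind, in the IAO basis, at B3LYP-D3(BJ)/def2-SVP. As for the position of the saddle point along the path, the transition state is early in both members. How far has each of the two new bonds come in each member, and how evenly do they change? In the computed structures, the two members are about the same in the mean share of their change in bond order that the two forming bonds have made, the share of its change in bond order that N4-C6 has made, the share of its change in bond order that N5-C1 has made and the synchronicity, all at the transition state.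

Where does each reaction end? Each ends at its ring, and the reaction energy in electronic energy between the separate, relaxed molecules of the two sides at ωB97M-V/def2-TZVP//B3LYP-D3(BJ)/def2-SVP in the gas phase for the trimethylsilyl member, -67.3 kcal/mol, is higher than that for the cyanomethyl member, -74.5 kcal/mol.

One comparison of the barriers remains: the barrier in electronic energy above the separated molecules at B3LYP-D3(BJ)/def2-SVP in the gas phase for the cyanomethyl member, 11.6 kcal/mol, is lower than that for the trimethylsilyl member, 13.5 kcal/mol.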